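On seeing `[C:6](=[CH:4]/Cc1ccccc1)(/C[C@H](OC)Cc1ccccc1)[O:7][CH2:1][CH:9]=[CH2:2]>>c1cc(ccc1)C[C@H:4]([C:6](C[C@@H](Cc1ccccc1)OC)=[O:7])[CH2:2][CH:9]=[CH2:1]`, the forecaster thought of a concerted thermal process, with C1, C9, C2, C4, C6 and O7 in one cyclic transition state. The drawing shows the Claisen rearrangement of an allyl enol ether. In the reactant, O7 joins C6 to C1, C6 and C4 share the enol double bond, and C9 and C2 share the allyl double bond. C6 carries a side chain with a methoxy group and a phenyl group, and C4 carries a benzyl group. Between the two drawings, C2-C4 forms and C1-O7 breaks. C6-C4 falls to a single bond and O7-C6 turns into a double bond. C2-C9 turns into a single bond and C9-C1 becomes double. The product is a ketone with a new allyl group on C4.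

The forecaster reasoned that the main perturbations would lie on the enol ether part. The alkyl chain on C6 should stabilise the developing carbonyl and should lower the barrier somewhat. The forecaster judged that the benzyl group on C4 would cost a small amount. The forecaster assumed that the remote methoxy and phenyl groups would act as spectators. The forecaster argued that the energy gained from the carbonyl would not remove the need to stretch the carbon-oxygen bond. It concluded that the barrier should lie a little below that of the unsubstituted parent. The forecaster pictured a dissociative transition state. It reasoned that the donor on C6 would favour slightly more cleavage. The breaking bond C1-O7 should therefore reach a value just above that of the parent, and the forming bond C2-C4 should remain long.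

OrbMol v2 (a neural network potential) yielded energies and geometries. Energies are gas-phase electronic energy, measured from the reactant-side minimum. For the whole step the computation shows a -23.5 kcal/mol reaction energy, from the first minimum to the last. The saddle point poses a barrier of 30.8 kcal/mol. The blind guess of 27.5 kcal/mol for the barrier came out 3.3 kcal/mol too low. Bond orders are of Wiberg's kind, from GFN2-xTB. The enol side shows C6-C4 with a bond order of 1.44 at the transition state and O7-C6 with a bond order of 1.35. The allyl side shows C9-C1 with a bond order of 1.37 and C2-C9 with a bond order of 1.54. The breaking bond appears with C1-O7 with a bond order of 0.47. The optimised structures have a C1-O7 separation of 1.43 Å at the reactant end of the path and C1-O7 at 1.87 Å in the transition state. The guess of 1.95 Å for C1-O7 came out 0.08 Å too long. The forming bond appears with C2-C4 with a bond order of 0.33. For its length, the computed structures show C2-C4 at 1.53 Å at the path's product end and C2-C4 at 2.22 Å at the saddle. The guess of 2.30 Å for C2-C4 ended up 0.08 Å too long. The path started from a single starting conformer. The potential was trained to match ωB97M-V with def2-TZVPD. A shift fitted to DFT on like steps lowered the energy of the saddle point by three tenths of a kcal/mol.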